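Read the groups on the reacting atoms straight off the drawing, and keep your eye on sulfur and silicon: `CC(C)C[S@@H+:9][Si-:8](C)C>>CC(C)C[S:9][SiH:8](C)C`. As drawn, from left to right, this step is a shift of a hydrogen from sulfur to silicon in the Lewis adduct of a silylene with a single thiol molecule, the second half of the insertion into the S-H bond, computed in the gas phase. What sits on S9 in the reactant? You find an isobutyl group, the hydrogen H9 and Si8, and this sulfur carries the positive formal charge. And on Si8? You find two methyl groups and S9, three bonds in all as drawn, and this silicon carries the negative formal charge. Which bonds change? The S9-H9 bond breaks and the Si8-H9 bond forms. What is new in the product? Si8 now bears the former H9 as its fourth bond, S9 bears no hydrogen, and both formal charges are gone, which leaves you a neutral molecule. Electronic energies in the gas phase, barriers from the reactant at its lowest located minimum; both levels on geometries from B3LYP-D3(BJ)/def2-SVP. From B3LYP/def2-SVP to B3LYP-D3(BJ)/def2-SVP this step's barrier goes from 8.2 kcal/mol to 10.5 kcal/mol: by +2.3 kcal/mol. Its class, 141 steps computed alike, has a median of +0.7 kcal/mol for that change, with eight of ten from -0.7 kcal/mol to +2.0 kcal/mol: this step lies over the upper end of that span. In size the class's median move, +0.7 kcal/mol, stays under the allowance, so the allowance matters more; the class's median added to the barrier at B3LYP/def2-SVP estimates the barrier at B3LYP-D3(BJ)/def2-SVP for a next step computed alike, 1.4 kcal/mol being the allowance: for eight of ten or more of the counted steps the allowance was enough. The bare distance between this step's two barriers is 2.3 kcal/mol; once the median is added the distance is 1.6 kcal/mol (the sum: 8.9 kcal/mol): outside the allowance. This step is not among the 141 steps counted.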